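Both reactions join nitroethylene, `[CH2:6]=[CH:8][N+](=O)[O-]`, to a butadiene that carries one group on an inner carbon. The bromo member starts from `[CH2:9]=[CH:2][C:7](=[CH2:4])Br` and the acetoxy member from `[CH2:9]=[CH:2][C:7](=[CH2:4])OC(C)=O`. The varied group sits on C7, where the acetoxy member has an oxygen attached directly and the bromo member a bromine. C7 takes part in neither of the two new bonds, but it stands next to C4, the diene terminus that bonds to C8, the carbon with the nitro group. The other terminus, C9, bonds to C6. The reacting atoms form a ring of six atoms in an exo transition state. In the drawn product, C7-C4, C9-C2 and C6-C8 drop to single bonds, and C2-C7 rises to a double bond.

From the structures one would expect the oxygen lone pair of the acetoxy group to conjugate into the diene despite the pull of the ester carbonyl. That should raise the occupied frontier level and, the forecaster supposed, build up density at the termini C4 and C9, which is probably wrong for C9, since the lone pair feeds only C4 by resonance. The forecaster thought that C4 would become the more nucleophilic terminus and would pair with C8, mistaking C8 for the electrophilic end, which in nitroethylene is C6. Bromine on C7 was expected to be a much weaker donor of this kind and a noticeably stronger inductive acceptor. That should leave the bromo diene closer to an unactivated diene, with less nucleophilic termini and weaker charge transfer to nitroethylene. The forecaster concluded that the acetoxy diene would have the lower barrier and guessed by how much.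

Unless something else is named, an energy here is an electronic energy at ωB97M-V/def2-TZVP on geometries from B3LYP-D3(BJ)/def2-SVP in the gas phase, and a barrier is counted from the separated molecules. The blind forecast that the acetoxy member would have the lower barrier holds: the barrier in electronic energy above the separated molecules at ωB97M-V/def2-TZVP//B3LYP-D3(BJ)/def2-SVP in the gas phase for the acetoxy member, 12.5 kcal/mol, is lower than that for the bromo member, 16.0 kcal/mol. As to the size of the gap, the blind forecast of 2.0 kcal/mol for the gap by which the acetoxy member would lie below the other, both barriers taken in electronic energy above the separated molecules at ωB97M-V/def2-TZVP//B3LYP-D3(BJ)/def2-SVP in the gas phase, came out 1.5 kcal/mol too small, which counts as a hit. In the calculation, the barrier in electronic energy above the separated molecules at ωB97M-V/def2-TZVP//B3LYP-D3(BJ)/def2-SVP in the gas phase of the bromo member lies 3.5 kcal/mol above that of the acetoxy member.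

The next question concerns the transition states, bond by bond. C4-C8 closes beside the varied group, and C9-C6 closes at the other end of the diene. Charges are IAO charges and bond orders are Wiberg bond orders in the IAO basis, at B3LYP-D3(BJ)/def2-SVP. For these two bonds and the four carbon atoms at their ends, the two members are about the same in the share of its change in bond order that C9-C6 has made, the share of its change in bond order that C4-C8 has made, the charge on C9, the charge on C4, the charge on C6 and the charge on C8, all at the transition state. Along the reaction path, the transition state is early in both members.

Each step ends in a ring of six carbon atoms, with the nitro group on C8 and the varied group on C7. For the step as a whole, the reaction energy in electronic energy between the separate, relaxed molecules of the two sides at ωB97M-V/def2-TZVP//B3LYP-D3(BJ)/def2-SVP in the gas phase for the bromo member, -51.4 kcal/mol, is higher than that for the acetoxy member, -53.2 kcal/mol. For the method that supplied the geometries, the barrier in electronic energy above the separated molecules at B3LYP-D3(BJ)/def2-SVP in the gas phase for the bromo member, 8.9 kcal/mol, is higher than that for the acetoxy member, 6.3 kcal/mol.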